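Two molecules, `c1csc(/[CH:8]=[CH:5]/[CH:9]=[CH2:7])c1` and `C[C:3]#[C:2]C#N`, can join in two ways, and the fork lies in which end of one meets which end of the other. The diene carries a thiophene ring on C8, and its other terminus, C7, is a methylene end. The alkyne carries a methyl group on C3 and a cyano group on C2.

On the ortho path, drawn as `c1csc(/[CH:8]=[CH:5]/[CH:9]=[CH2:7])c1.C[C:3]#[C:2]C#N>>C[C:3]1=[C:2](C#N)[C@H:8](c2cccs2)[CH:5]=[CH:9][CH2:7]1`, C7-C3 and C8-C2 form. The carbon that holds the thiophene ring becomes a ring neighbour of the carbon that holds the cyano group, and the product is `CC1=C(C#N)[C@H](c2cccs2)C=CC1`. On the meta path, drawn as `c1csc(/[CH:8]=[CH:5]/[CH:9]=[CH2:7])c1.C[C:3]#[C:2]C#N>>C[C:3]1=[C:2](C#N)[CH2:7][CH:9]=[CH:5][C@@H:8]1c1cccs1`, the alkyne meets the diene the other way round: C7-C2 and C8-C3 form. The carbon that holds the thiophene ring now becomes a ring neighbour of the carbon that holds the methyl group, and the product is `CC1=C(C#N)CC=C[C@@H]1c1cccs1`.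

The remaining changes read the same way on both paths as drawn. C5-C8 drops to a single bond, C7-C9 drops to a single bond, and C9-C5 rises to a double bond, while the triple bond C3-C2 ends as a double bond. Each product is a six-membered carbocycle with two ring double bonds, and C8 is a stereocentre that bears the thiophene ring and one hydrogen. At each transition state the reacting atoms form a ring of six atoms.

The drawings leave several questions open. How far has each new bond come at its transition state? How high is each barrier above the two separate molecules? Which path has the lower barrier, and how many of the levels tried name the same path? Are the two new bonds made evenly?

The new bonds come next, and the bond orders are of Wiberg's kind, in the IAO basis, at B3LYP-D3(BJ)/def2-SVP. Starting with the ortho path, C7-C3 has covered 42% of the way to its product bond order at the ortho transition state, and C8-C2 has covered 14% of the way to its product bond order. Turning to the meta path, with its other pair of new bonds, C7-C2 has covered 32% of the way to its product bond order at the meta transition state, and C8-C3 has covered 26% of the way to its product bond order.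

Now the barriers. Unless something else is named, barriers are counted from the separated molecules and given in electronic energy, in the gas phase, at ωB97M-V/def2-TZVP//B3LYP-D3(BJ)/def2-SVP. Setting the two saddle points side by side, from the ortho path to the meta path the barrier in electronic energy above the separated molecules at ωB97M-V/def2-TZVP//B3LYP-D3(BJ)/def2-SVP in the gas phase goes down by 1.1 kcal/mol, from 22.7 kcal/mol to 21.6 kcal/mol. As the verdict of the calculation, the meta path is favoured over the ortho path, of the paths computed. That verdict belongs to the level named with the two barriers: only a minority of the levels tried name the same winner.

What sets the two transition states apart? One question is their position along the path, and here the transition state is early in both paths. Measured by the bond orders of the two new bonds, the mean share of their change in bond order that the two forming bonds have made at the ortho transition state, 28%, and that at the meta transition state, 29%, are about the same. The next question is how evenly the two new bonds are made, and the synchronicity at the ortho transition state, 0.48, is smaller than that at the meta transition state, 0.90. Which of the two new bonds has come further on the ortho path? The answer from the bond orders is that at the ortho transition state, C7-C3 is further along than C8-C2.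

The products remain to be compared. For the two six-membered rings, the reaction energy in electronic energy between the separate, relaxed molecules of the two sides at ωB97M-V/def2-TZVP//B3LYP-D3(BJ)/def2-SVP in the gas phase on the ortho path, -59.9 kcal/mol, and that on the meta path, -60.1 kcal/mol, are about the same.

Last come the barriers at the level used for the geometries. There, the barrier in electronic energy above the separated molecules at B3LYP-D3(BJ)/def2-SVP in the gas phase on the ortho path, 14.2 kcal/mol, is lower than that on the meta path, 16.6 kcal/mol.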